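`COc1ccc([C:1](Cc2ccccc2)=[O:2])c(OC)c1.[IrH+:6]<-1<-2<-3<-4<-5(<-[cH]6[cH]4[cH]3[cH]2[cH-]61)[N:5](S(=O)(c1ccc(cc1)C)=O)CC[NH2:3]5`

The groups next to Ir6 are the hydride H6 and the nitrogens N3 and N5, with H3 on N3, and the partner of this complex is a benzyl dimethoxyphenyl ketone with the carbonyl C1-O2: `COc1ccc([C:1](Cc2ccccc2)=[O:2])c(OC)c1.[IrH+:6]<-1<-2<-3<-4<-5(<-[cH]6[cH]4[cH]3[cH]2[cH-]61)[N:5](S(=O)(c1ccc(cc1)C)=O)CC[NH2:3]5>>COc1ccc([C@H:1](Cc2ccccc2)[OH:2])c(OC)c1.[Ir+:6]<-1<-2<-3<-45([N:5](S(=O)(c6ccc(cc6)C)=O)CC[NH:3]5)<-[cH]5[cH-]1[cH]2[cH]3[cH]45`. The step is the reduction of a carbonyl group by an iridium hydride and the amine bound beside it. The ligands on Ir6 at the start include cyclopentadienyl and a tosylated ethylenediamine. An ethane bridge links N3 and N5, and the tosyl group sits on N5. The neural network potential OrbMol v2 produced both geometries and energies. As drawn, C1-H6 and O2-H3 form while Ir6-H6 and N3-H3 break. The carbonyl carbon C1 bears the benzyl group and the dimethoxyphenyl ring, and the end drawing holds a secondary alcohol with a defined configuration at C1, beside an iridium amido complex. The whole is neutral, as the charges drawn on the metal and on its ring cancel. The two molecules lie together as one complex at the start and at the end. The aromatic ring on C1 faces the ring ligand of Ir6, and the opposite arrangement was not computed.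

The forecaster was given the drawing, the kind of step, the method and a note on the starting form, and no number. The forecaster reasoned that the cyclopentadienyl ring made the metal rich in electrons, and that the sulfonyl group on N5 withdrew charge, leaving N3 able to donate its lone pair into the vacant metal site once H6 and H3 had left. It expected one concerted, asynchronous step, with N3-H3 acidic enough to bond to O2 and polarise the carbonyl, and with hydride transfer to C1 leading while the proton mostly followed. It judged the ketone a poor acceptor, as both methoxy groups feed electrons into the carbonyl, although the ortho group twists the ring and weakens that feed. It reasoned that the benzyl group added bulk with little electronic effect, and that the contact between the aryl ring and the ring ligand was probably already present in the starting complex and gave the barrier little help. Counting energies from the bound complex, it charged no entropy cost and judged the electronic barrier modest. It weighed the lost carbonyl conjugation and the strong metal-hydride bond against the new carbon-hydrogen and oxygen-hydrogen bonds, the amido donation and a hydrogen-bonded alcohol, and it expected a step slightly uphill. It reasoned that this balance called for a slightly late saddle point, with the metal-hydride bond stretched only modestly.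

The account of the calculation begins with the hydride. In the first minimum Ir6-H6 is 1.58 Å, at the saddle point 1.91 Å; for Ir6-H6 in the transition state the guess was 1.72 Å, 0.19 Å too short. C1-H6 passes from 1.26 Å at the saddle to 1.10 Å in the second minimum; for C1-H6 at the saddle the forecast was 1.52 Å, 0.26 Å too long. The hydride still bridges metal and carbon at the transition state, nearer to carbon, while the proton is on the move. The angle Ir6-H6-C1 measures 142° in the transition state. The amine hydrogen comes next. N3-H3 moves from 1.02 Å in the first minimum to 1.17 Å at the transition state. O2-H3 is 0.97 Å in the second minimum. No length is given for O2-H3 in the transition state, where the method is less sure. The angle N3-H3-O2 is 167° at the saddle. The carbonyl and the chelate nitrogens complete the geometry. O2-C1 measures 1.32 Å at the saddle, against 1.22 Å in the first minimum and 1.42 Å in the second minimum. At the transition state Ir6-N3 measures 2.08 Å; it is 2.13 Å in the first minimum and 1.93 Å in the second minimum. Ir6-N5 is 2.10 Å in the first minimum, 2.06 Å in the transition structure and 2.01 Å in the second minimum.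

The energies come last. OrbMol v2 was fitted to ωB97M-V/def2-TZVPD, and a small network taught at that level on similar steps corrected the electronic energies. Zero-point energy is not part of the electronic energies, while a hydrogen moves in this step. Values are gas-phase electronic energy, measured from the first minimum. The step crosses a 25.6 kcal/mol barrier. One conformer and arrangement of the partners was followed, and a lower one is not ruled out. For the barrier the guess stood at 10.0 kcal/mol, 15.6 kcal/mol too low. The step ends 7.4 kcal/mol above its start; on end minus start the forecaster named 2.0 kcal/mol, which is 5.4 kcal/mol too low. Only this step of the cycle was calculated.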